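The case discussed here is an intramolecular transfer of two hydrogen atoms within `CN(C=O)CC(O)O`, written with labels as `C[N:7](C[CH:5](O)[OH:10])[CH:3]=[O:9]`. As drawn, nitrogen N7 carries a methyl group, a formyl group made up of C3 and its doubly bonded oxygen O9, and a methylene group that leads to C5. Carbon C5 bears two hydroxyl groups and one hydrogen, H5; one of the hydroxyl oxygens is O10, and its hydrogen is H10. The product, `C[N:7](C[C:5](O)=[O:10])[CH2:3][OH:9]`, has a carboxylic acid group at C5 and a hydroxymethyl group on N7.

Comparison of the two drawings fixes the bonds at issue. C5-H5 breaks and C3-H5 forms, which moves H5 from one carbon to the other. O10-H10 breaks and O9-H10 forms, which moves H10 from one oxygen to the other. C5-O10 rises to a double bond, and C3-O9 drops to a single bond. The atoms C3, H5, C5, O10, H10 and O9 close a ring of six at the transition state, while N7 stands outside it.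

Three questions remain open after this reading. Does the path run through an intermediate? Where along the path does the transition state lie? How far has each hydrogen travelled when the top is reached?

Two conventions are needed for what comes next: bond orders are Wiberg bond orders in the IAO basis, and energies are given in electronic energy at B3LYP-D3(BJ)/def2-SVP in the gas phase, unless something else is named, and a barrier is counted from the minimum at the reactant end of the path.

On the shape of the path, the path runs in one stage. The place to look near the reactant end is the pair of contacts that are to become bonds, from H5 to C3 and from H10 to O9, set against the two bonds that still hold these hydrogens: at 3% of the stretch of the path in which the bonds change the electronic energy at B3LYP-D3(BJ)/def2-SVP in the gas phase is 20.2 kcal/mol above the minimum at the reactant end of the path, with C3-H5 at 2.07 Å (bond order 0.02), O9-H10 at 1.64 Å (0.12), C5-H5 at 1.12 Å (0.89), O10-H10 at 0.98 Å (0.74).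

The next matter is the position of the top, and the transition state lies at 53% of the stretch of the path in which the bonds change. By the calculation's own criterion, judged by how far the bond changes have come, the transition state is central. For the two bonds of H10, O10-H10 and O9-H10 are about equally far along at the transition state. Set against the carbon-bound hydrogen, at the transition state, O9-H10 is further along than C3-H5, and at the transition state, O10-H10 is further along than C5-H5.

Beyond the top, the same four distances are worth reading again, now with attention to which atoms hold H5 and H10: at 76% of the stretch of the path in which the bonds change the electronic energy at B3LYP-D3(BJ)/def2-SVP in the gas phase is 33.4 kcal/mol above the minimum at the reactant end of the path, with C3-H5 at 1.16 Å (bond order 0.82), O9-H10 at 0.98 Å (0.72), C5-H5 at 1.84 Å (0.09), O10-H10 at 1.53 Å (0.15).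

The height of the climb remains. The path's own level yields a 52.1 kcal/mol barrier in electronic energy above the minimum at the reactant end of the path at B3LYP-D3(BJ)/def2-SVP in the gas phase. A single-point evaluation on the same geometries returns a 55.7 kcal/mol barrier in electronic energy above the minimum at the reactant end of the path at ωB97M-V/def2-TZVP//B3LYP-D3(BJ)/def2-SVP in the gas phase.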